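What does "the barrier" mean for the step `CC(C)c1cn[c:4]([N:2]=[N+:5]=[N-:6])[n:8]c1>>CC(C)c1cn[c:4]2[n:2][n:5][n:6][n:8]2c1`, and which numbers belong to it?

One bond has to be made: N8-N6 forms, joining the end nitrogen of the azide group, N6, to the ring nitrogen N8. No bond breaks as drawn. In the same step C4-N2 gains double-bond character. The reactant carries a formal positive charge on N5 and a formal negative charge on N6, and the product is drawn with no formal charges. The product has a five-membered ring fused to the six-membered ring, and the isopropyl group is drawn alike on both sides. As drawn, from left to right, this step is an azide-tetrazole ring closure.

The structures leave four things open. How high is the saddle point on the way from one structure to the other? From where is that height counted? How far does the number depend on the level of theory and on the medium? Where does the step end?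

Here the level is ωB97M-V/def2-TZVP//B3LYP-D3(BJ)/def2-SVP in the gas phase, energies are told in electronic energy and a barrier is measured from the reactant at its lowest located minimum, save where something else is named. The calculation places the saddle point at a barrier of 23.7 kcal/mol in electronic energy above the reactant at its lowest located minimum at ωB97M-V/def2-TZVP//B3LYP-D3(BJ)/def2-SVP in the gas phase.

A barrier needs a zero. The reactant end of the path is a starting point of its own, and from it the calculation gives a barrier of 23.7 kcal/mol in electronic energy above the minimum at the reactant end of the path at ωB97M-V/def2-TZVP//B3LYP-D3(BJ)/def2-SVP in the gas phase.

What does the level of theory do to the number? Keeping the structures of the saddle point and of the minima on both sides as B3LYP-D3(BJ)/def2-SVP gave them, the barrier in electronic energy above the reactant at its lowest located minimum in the gas phase is 24.5 kcal/mol at B3LYP-D3(BJ)/def2-SVP, 24.3 kcal/mol at B3LYP-D3(BJ)/def2-TZVP, 26.3 kcal/mol at M06-2X/6-311+G(d,p), 25.8 kcal/mol at ωB97X-D/def2-SVP and 23.7 kcal/mol at ωB97M-V/def2-TZVP.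

Each of these can be set against the level of the geometry. The comparison within one functional comes out like this: from B3LYP-D3(BJ)/def2-SVP to B3LYP-D3(BJ)/def2-TZVP//B3LYP-D3(BJ)/def2-SVP the barrier, counted from the reactant at its lowest located minimum, moves by 0.2 kcal/mol: the two values count as about the same; both barriers are in electronic energy in the gas phase. With both functional and basis set changed, from B3LYP-D3(BJ)/def2-SVP to M06-2X/6-311+G(d,p)//B3LYP-D3(BJ)/def2-SVP the barrier, counted from the reactant at its lowest located minimum, rises by 1.8 kcal/mol; both barriers are in electronic energy in the gas phase. With the basis set kept and the functional changed, from B3LYP-D3(BJ)/def2-SVP to ωB97X-D/def2-SVP//B3LYP-D3(BJ)/def2-SVP the barrier, counted from the reactant at its lowest located minimum, rises by 1.3 kcal/mol; both barriers are in electronic energy in the gas phase.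

The medium comes last, and each of the two solvents enters through two continuum models. For the one solvent, at B3LYP-D3(BJ)/def2-SVP, in electronic energy, a conductor-like polarizable continuum model of toluene in place of the gas phase lowers the barrier, counted from the reactant at its lowest located minimum, by 1.1 kcal/mol. Its second model adds this comparison: at B3LYP-D3(BJ)/def2-SVP, in electronic energy, the SMD (solvation model based on density) continuum model of toluene in place of the gas phase lowers the barrier, counted from the reactant at its lowest located minimum, by 1.7 kcal/mol. Turning to the other solvent, at B3LYP-D3(BJ)/def2-SVP, in electronic energy, a conductor-like polarizable continuum model of acetonitrile in place of the gas phase lowers the barrier, counted from the reactant at its lowest located minimum, by 2.2 kcal/mol. Its second model adds this comparison: at B3LYP-D3(BJ)/def2-SVP, in electronic energy, the SMD (solvation model based on density) continuum model of acetonitrile in place of the gas phase lowers the barrier, counted from the reactant at its lowest located minimum, by 3.1 kcal/mol.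

Where does the step lead? The step shows a reaction energy of 5.3 kcal/mol in electronic energy between the minima at the two ends of the path at B3LYP-D3(BJ)/def2-SVP in the gas phase. It also has a reaction energy of -0.1 kcal/mol in electronic energy between the minima at the two ends of the path at ωB97M-V/def2-TZVP//B3LYP-D3(BJ)/def2-SVP in the gas phase.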